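How high is the barrier of `C[CH:4]([C:8](N)=[O:9])[C:3](N)=O>>C/[CH:4]=[C:8](\N)[O:9][C:3](N)=O` in two kinds of calculation, and what do I allow for on a next step of the same sort?

C3-O9 has to be made and C4-C3 has to be broken. C4-C8 rises to a double bond and C8-O9 drops to a single bond. Steps of two public data sets, computed anew, with the same pattern of forming, breaking and order-changing bonds between the same elements make up its class.

Now let us look at the molecules. The reactant is methylmalonamide, an open chain whose central carbon is C4. C4 carries a methyl group, one hydrogen and the two amide carbons, C3 and C8. Each amide carbon bears an amino group and a doubly bonded oxygen. The oxygen on C8 is O9. In the reactant, O9 reaches C3 through C8 and C4, with no direct link between the two atoms. C3 is bonded to carbon C4 in the reactant and to oxygen O9 in the product, and it carries its amino group and its own oxygen with it. None of the bonds inside that group changes, and the same goes for the amino group on C8 and the methyl group on C4. The hydrogen on C4 stays on C4, and no hydrogen changes place anywhere in the step. At the saddle point the reacting atoms C3, C4, C8 and O9 form a ring of four atoms.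

New in the product are the double bond between C4 and C8 and the oxygen bridge from C8 to C3. C4 now bears the methyl group, its hydrogen and the double bond to C8. C8 bears its amino group and O9, and C3 is the carbon of a carbamate group. One molecule gives one molecule, the two are isomers, and neither carries a formal charge.

The geometries come from B3LYP-D3(BJ)/def2-SVP; the barriers, electronic energies in the gas phase, count from the minimum at the reactant end of the path. At M06-2X/def2-TZVP this step's barrier is 69.0 kcal/mol, at ωB97M-V/def2-TZVP 68.2 kcal/mol: a move by -0.8 kcal/mol. Of its class 241 steps are computed alike: for them that move has a median of -0.4 kcal/mol, and eight of ten lie between -1.3 kcal/mol and +0.7 kcal/mol: this step lies inside that span. Between M06-2X/def2-TZVP and ωB97M-V/def2-TZVP the class's median move is small, -0.4 kcal/mol: on a next step of this class computed alike it is the allowance that counts: 1.1 kcal/mol around the barrier at M06-2X/def2-TZVP with the median added, as in eight of ten or more of these steps. For this step too the sum came within the allowance: 68.6 kcal/mol, 0.4 kcal/mol from its barrier at ωB97M-V/def2-TZVP; with nothing added the two barriers lie 0.8 kcal/mol apart; this step is one of the 241 steps counted.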